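Which bonds change in this step, and what should I allow for on the barrier of a next step of its kind?

Start with the groups at the reacting atoms, as drawn in `c1ccc([C:8](=[O:2])[SiH3:5])cc1>>c1ccc([C:8][O:2][SiH3:5])cc1`. As drawn, from left to right, this step is a 1,2-shift of silicon from carbon to oxygen in an acylsilane.

Three atoms carry labels that matter here: C8, O2 and Si5. In the reactant `[O:2]=[C:8]([SiH3:5])c1ccccc1`, C8 is the carbonyl carbon. It has three neighbours: O2, joined to it by a double bond; Si5, joined by a single bond; and one carbon of a phenyl ring, also joined by a single bond. That ring has six carbons and bears one substituent, the carbonyl group, and each of its other five positions holds a hydrogen. O2 has C8 as its one neighbour and carries nothing else. Si5 bears three hydrogens, and C8 is its fourth neighbour. O2 and Si5 are therefore both attached to the same carbon.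

Now read across the arrow. There is one molecule on each side, and both sides hold the same atoms, with no partner involved. Si5-C8 breaks. Si5-O2 forms, joining two atoms that were both neighbours of C8. C8-O2 drops to a single bond. The three hydrogens on Si5 and the phenyl ring on C8 stay where they are, and none of their bonds is among those that change. In the product `[SiH3:5][O:2][C:8]c1ccccc1`, the new link is the one between oxygen and silicon: O2 bears C8 and Si5, and C8 is left with two neighbours, O2 and the phenyl ring.

Counted from the reactant at its lowest located minimum: electronic energies, gas phase, geometries from B3LYP-D3(BJ)/def2-SVP throughout. This step's barrier is 35.0 kcal/mol at B3LYP-D3(BJ)/def2-SVP and 31.4 kcal/mol at B3LYP-D3(BJ)/def2-TZVP: it moves by -3.6 kcal/mol. In its class, 43 steps computed alike, the same change comes to -3.6 kcal/mol in the median and to between -3.9 kcal/mol and -3.2 kcal/mol in eight of ten: this step lies inside that span. What to allow for on a next step of this class computed alike: 0.4 kcal/mol around the barrier at B3LYP-D3(BJ)/def2-SVP with the class's median added, as in eight of ten or more of these steps. For this step too the sum came within the allowance: 31.4 kcal/mol, 0.0 kcal/mol from its barrier at B3LYP-D3(BJ)/def2-TZVP; taken as it is, the barrier at B3LYP-D3(BJ)/def2-SVP misses that at B3LYP-D3(BJ)/def2-TZVP by 3.6 kcal/mol; this step is itself among the 43 steps counted.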